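Where is the ring of atoms in which the bonds change? It holds four atoms at the saddle point, and the reaction as drawn labels all of them but the hydrogen: `C[C:4](=O)[OH:7].N[CH:1](N)O>>C[C:4](=O)[C:1](N)(N)O.[OH2:7]`.

A carbon-carbon bond forms, a hydrogen-oxygen bond forms, a carbon-hydrogen bond breaks and a carbon-oxygen bond breaks: this pattern the step shares with the other members of its class, steps that start from two molecules, all from a public data set, all recomputed at one level. In the steps of one class the same bonds change and the same ones share an atom; the members have at most 10 non-hydrogen atoms.

What are the two molecules? The first, `C[C:4](=O)[OH:7]`, is acetic acid. Its carbon C4 bears a methyl group, a double-bonded oxygen and the hydroxyl oxygen O7, and O7 carries one hydrogen. The second, `N[CH:1](N)O`, has a single carbon, C1. That carbon bears two amino groups, a hydroxyl group and one hydrogen, H1.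

Which atoms make up the ring, and which bonds change in it? At the saddle point the ring takes C4 and O7 from the acid and C1 and H1 from the other molecule. C1-C4 forms between the two carbons. C4-O7 breaks, the single bond from C4 to the hydroxyl oxygen. H1-O7 forms, and C1-H1 breaks.

What is new in the products? The molecule `C[C:4](=O)[C:1](N)(N)O` has the new bond C1-C4: C4 now bears the methyl group, the double-bonded oxygen and C1, and C1 bears two amino groups, a hydroxyl group and C4. The other product, `[OH2:7]`, is water: O7 now bears the former H1 beside its own hydrogen.

The two barriers told here count from the separated molecules; in this class two molecules meet at the saddle point; all at B3LYP-D3(BJ)/def2-SVP, geometries and harmonic frequencies too, as ideal gases at 298.15 K and 1 atm each. Zero-point energy, thermal enthalpy and entropy all change on the way up; the first two changes, and minus the temperature times the third, make the electronic barrier a free energy of activation. This step's barrier goes from 73.4 kcal/mol in electronic energy to 82.2 kcal/mol in free energy: by +8.8 kcal/mol. Two molecules become one unit at the saddle point, so free motion turns into vibration: the entropy term alone comes to +12.5 kcal/mol.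

Over 71 counted steps of the class: a median correction of +8.2 kcal/mol, +6.4 kcal/mol to +9.4 kcal/mol for four in five; this step's correction lies inside that range. For a further step of the class: its electronic barrier plus 8.2 kcal/mol, margin 1.8 kcal/mol: enough in at least four of five counted steps. Here: 73.4 kcal/mol plus 8.2 kcal/mol makes 81.6 kcal/mol, against 82.2 kcal/mol computed: 0.6 kcal/mol apart, inside the margin.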